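Which groups sit on the reacting atoms in `O=[N+]([O-])c1ccc([C:4]2=[CH:3][C@@H:7]3O[C@H:6]2[CH:1]=[CH:2]3)cc1>>O=[N+]([O-])c1ccc([C:4]#[CH:3])cc1.o1[cH:7][cH:2][cH:1][cH:6]1`?

As drawn, from left to right, this step is a retro-Diels-Alder loss of an alkyne from a 7-oxanorbornadiene to a furan.

C4 bears the aryl group, a benzene ring with a nitro group in the para position, joined to C4 by a single bond. C3 stands next to it, across a drawn double bond, and bears one hydrogen. C6 and C7 each bear one hydrogen and share one oxygen atom. C1 and C2, joined by the second drawn double bond, bear one hydrogen each. The aryl group is the sole substituent on the bicycle.

How are these atoms joined in the reactant? C6 and C7 are the two bridgeheads, and three bridges run between them. The first bridge is the oxygen atom, the second is C4 and C3, and the third is C1 and C2. C6 is bonded to C4 and C1, and C7 is bonded to C3 and C2. The six carbons make up a six-membered ring, and the oxygen spans it from C6 to C7. Each of the two double bonds lies in a five-membered ring with that oxygen.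

Which bonds are lost? C7-C3 breaks and C6-C4 breaks. These are the two links between the bridgeheads and the bridge that carries the aryl group. Both carbon-oxygen bonds at the bridgeheads stay as drawn.

Which bonds change their order? C4-C3 rises to a triple bond. C7-C2 rises to a double bond, and so does C1-C6. C2-C1 drops to a single bond.

What is new on the right-hand side? There are two molecules. One is a terminal alkyne, with the aryl group on C4 and a hydrogen on C3. The other is furan, a five-membered ring of the oxygen and four carbons, each bearing one hydrogen.

B3LYP-D3(BJ)/def2-SVP for energies, geometries and harmonic frequencies alike, an ideal gas at 298.15 K and 1 atm; in this class one molecule passes through the saddle point, and barriers count from the reactant at its lowest located minimum. The Gibbs free energy of activation is the electronic barrier plus the changes in zero-point energy and thermal enthalpy, plus the entropy term, which is minus the temperature times the change in entropy. The barrier goes from 33.7 kcal/mol in electronic energy to 29.7 kcal/mol in free energy: by -4.0 kcal/mol. By itself the entropy term is -1.7 kcal/mol: on one molecule's way to the saddle point, translation and nearly all rotation stay as they were. 196 reactions counted for the class: a median correction of -3.8 kcal/mol, four in five between -4.4 kcal/mol and -3.0 kcal/mol; here it lies inside that range. For a further reaction of the class: its electronic barrier less 3.8 kcal/mol, margin 0.8 kcal/mol: enough in at least four of five counted reactions. 33.7 kcal/mol less 3.8 kcal/mol leaves 29.9 kcal/mol; computed: 29.7 kcal/mol; the gap, 0.2 kcal/mol, lies inside the margin. B3LYP-D3(BJ)/def2-SVP puts this step's electronic barrier too low: on the same geometries ωB97M-V/def2-TZVP gives 42.0 kcal/mol.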